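In `Br[c:8]1[cH:7][cH:2]o[cH:9]1` the two ring carbons next to the oxygen, C2 and C9, are the ends of the diene; C8, the neighbour of C9, bears the bromine, while C7 bears only hydrogen. In `N#C/[CH:3]=[CH:4]/Cl` the cyano group stands on C3 and the chlorine on C4, on opposite sides of the double bond. C2-C3 forms and C9-C4 forms, and the product `N#C[C@@H:3]1[C@@H:4](Cl)[C@@H:9]2O[C@H:2]1[CH:7]=[C:8]2Br` has an oxygen bridge between C2 and C9. The reacting atoms make up a ring of six atoms at the exo transition state.

The forecaster reasoned that the diene would have to give up its cyclic stabilisation along the way. It reasoned that the two new bonds in a bicyclic product would repay this only in part. The bromine was thought to be of little help to the diene. The cyano group was expected to speed the addition, whereas the chlorine was expected to cost something. The forecaster concluded that the energy released should be limited.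

For what follows, barriers are counted from the separated molecules; unless something else is named they are given in electronic energy, in the gas phase, at ωB97M-V/def2-TZVP//B3LYP-D3(BJ)/def2-SVP. The calculation finds a barrier of 20.7 kcal/mol in electronic energy above the separated molecules at ωB97M-V/def2-TZVP//B3LYP-D3(BJ)/def2-SVP in the gas phase. On this number, the blind forecast of 19.0 kcal/mol for the barrier in electronic energy above the separated molecules at ωB97M-V/def2-TZVP//B3LYP-D3(BJ)/def2-SVP in the gas phase lies 1.7 kcal/mol under the calculated value and counts as a hit. The two sides of the equation are separated by a reaction energy of -15.6 kcal/mol in electronic energy between the separate, relaxed molecules of the two sides at ωB97M-V/def2-TZVP//B3LYP-D3(BJ)/def2-SVP in the gas phase. The blind forecast of -14.0 kcal/mol for the reaction energy in electronic energy between the separate, relaxed molecules of the two sides at ωB97M-V/def2-TZVP//B3LYP-D3(BJ)/def2-SVP in the gas phase lies 1.6 kcal/mol over the calculated value and counts as a hit.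

The same saddle point can be quoted in other kinds of energy. Zero-point energy is the vibrational energy that a molecule keeps even in its lowest vibrational state. With it included, the computed value is a barrier of 21.9 kcal/mol in electronic energy with zero-point energy above the separated molecules at ωB97M-V/def2-TZVP//B3LYP-D3(BJ)/def2-SVP in the gas phase. As for the enthalpy, going from electronic energy to enthalpy at B3LYP-D3(BJ)/def2-SVP in the gas phase moves the barrier, counted from the separated molecules, by 0.6 kcal/mol, which counts as about the same. The harmonic treatment yields a barrier of 35.1 kcal/mol in free energy (harmonic, 1 atm) above the separated molecules at ωB97M-V/def2-TZVP//B3LYP-D3(BJ)/def2-SVP in the gas phase. With the low modes treated after Grimme one obtains a barrier of 35.6 kcal/mol in free energy (low modes after Grimme, 1 atm) above the separated molecules at ωB97M-V/def2-TZVP//B3LYP-D3(BJ)/def2-SVP in the gas phase. Changing the standard state leads to a barrier of 33.7 kcal/mol in free energy (low modes after Grimme, 1 M) above the separated molecules at ωB97M-V/def2-TZVP//B3LYP-D3(BJ)/def2-SVP in the gas phase.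

There remains the starting point of the count. The two partners form a complex, and from there the saddle point stands at a barrier of 25.7 kcal/mol in electronic energy above the complex of the two partners at ωB97M-V/def2-TZVP//B3LYP-D3(BJ)/def2-SVP in the gas phase. At the level of the geometry, counted from the complex of the two partners the barrier in electronic energy at B3LYP-D3(BJ)/def2-SVP in the gas phase is 6.6 kcal/mol higher than counted from the separated molecules. The depth of the complex is no sharp number here: in a double-zeta basis close partners borrow each other's basis functions, and that lowers both the complex and the transition state by a few kcal/mol against the separated molecules.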